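Let us put the step on the board: `C/[N+:4]([O-:2])=[CH:3]/c1ccccc1F.FC(F)(F)OC[C:8]#[CH:6]>>C[N:4]1[O:2][CH:6]=[C:8](COC(F)(F)F)[C@H:3]1c1ccccc1F`.

We begin with the left-hand molecule. N4 carries a formal positive charge, a methyl group and O2, and O2 carries the formal negative charge. C3, double-bonded to N4, bears one hydrogen and a phenyl ring with fluorine on the ring carbon next to the point of attachment. In the right-hand molecule, C6 is the terminal alkyne carbon and bears one hydrogen. C8 bears a methylene group, and that methylene leads to an oxygen carrying a trifluoromethyl group.

Now we read across the arrow. Two bonds form, C3-C8 and O2-C6. C3-N4 drops to a single bond, and the triple bond C8-C6 becomes a double bond. The product has a five-membered ring made of N4, O2, C6, C8 and C3.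

As drawn, from left to right, this step is a 1,3-dipolar cycloaddition of a nitrone to an alkyne.

We have the saddle point and the minima on both sides as optimised at B3LYP-D3(BJ)/def2-SVP, in gas phase. On those structures we also have two single points, at B3LYP/6-31G(d) and then at ωB97X-D/def2-TZVP. So we put two questions on the board. How high is the barrier at each of these levels? And how far do the two single-point numbers lie from the number at the level of the optimisation?

Unless something else is named, an energy here is an electronic energy at B3LYP-D3(BJ)/def2-SVP in the gas phase and a barrier is counted from the separated molecules.

We start from the level of the optimisation, where the calculation has a barrier of 7.4 kcal/mol at B3LYP-D3(BJ)/def2-SVP in the gas phase, in electronic energy, above the separated molecules. The first single point brings a barrier of 17.5 kcal/mol at B3LYP/6-31G(d)//B3LYP-D3(BJ)/def2-SVP in the gas phase, in electronic energy, above the separated molecules. The second single point brings a barrier of 16.1 kcal/mol at ωB97X-D/def2-TZVP//B3LYP-D3(BJ)/def2-SVP in the gas phase, in electronic energy, above the separated molecules.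

Now the product side of the board. For the level of the optimisation we write down a -49.1 kcal/mol reaction energy at B3LYP-D3(BJ)/def2-SVP in the gas phase, in electronic energy, between the separate, relaxed molecules of the two sides. Beside it goes a -40.7 kcal/mol reaction energy at B3LYP/6-31G(d)//B3LYP-D3(BJ)/def2-SVP in the gas phase, in electronic energy, between the separate, relaxed molecules of the two sides. The third entry is a -47.0 kcal/mol reaction energy at ωB97X-D/def2-TZVP//B3LYP-D3(BJ)/def2-SVP in the gas phase, in electronic energy, between the separate, relaxed molecules of the two sides.

Back to the barrier, and to our second question, taking the single points in the same order. For the first of them, in electronic energy in the gas phase, the change from B3LYP-D3(BJ)/def2-SVP to B3LYP/6-31G(d)//B3LYP-D3(BJ)/def2-SVP raises the barrier, counted from the separated molecules, by 10.1 kcal/mol. For the second, in electronic energy in the gas phase, the change from B3LYP-D3(BJ)/def2-SVP to ωB97X-D/def2-TZVP//B3LYP-D3(BJ)/def2-SVP raises the barrier, counted from the separated molecules, by 8.7 kcal/mol.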